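`COC(=O)c1ccc([CH2:5][CH2:3][S@:8](C)=[O:7])cc1>>COC(=O)c1ccc([CH:5]=[CH2:3])cc1.C[S:8][OH:7]`

`COC(OC)[CH2:5][CH2:3][S@:8](C)=[O:7]>>COC(OC)[CH:5]=[CH2:3].C[S:8][OH:7]`

The pair shown is made of two reactions of a single class: each time, from left to right as drawn, a sulfoxide syn elimination.

The 4-(methoxycarbonyl)phenyl member and the dimethoxymethyl member are built around the same reacting core: a chain of two carbon atoms, C5 and C3, in which C5 carries the hydrogen atom H5 and C3 is bonded to the sulfur atom S8, which bears a methyl group and the oxygen atom O7. In each member the left-hand side is one molecule, the sulfoxide with this core. The right-hand side holds two molecules: an alkene with C3 as its terminal methylene end, and a small molecule in which S8 carries the methyl group and O7, and O7 carries the former H5. The H5-O7 bond is new on the right-hand side. The H5-C5 bond and the C3-S8 bond are gone. C5-C3 rises to a double bond, and S8-O7 drops to a single bond.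

The one group that is changed stands on C5, an atom whose bonds change, on both sides of each reaction. In the 4-(methoxycarbonyl)phenyl member it is a benzene ring bonded to C5 through one ring carbon, with the methoxycarbonyl group on the ring carbon para to that bond. In the dimethoxymethyl member it is a single carbon atom bonded to C5 and bearing two methoxy groups and one hydrogen atom.

Only the level changes; the reaction energies stay electronic and in the gas phase; both reaction energies are defined alike: the difference between the separate, relaxed molecules of the two sides, with the left-hand side subtracted; reaction energies are ranked with their signs, the more negative being the lower, and not ranked at 1.0 kcal/mol or less apart; the four numbers rest on the structures optimised at B3LYP-D3(BJ)/def2-SVP.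

The 4-(methoxycarbonyl)phenyl member's reaction energy at M06-2X/def2-TZVP amounts to 16.1 kcal/mol, the dimethoxymethyl member's to 18.8 kcal/mol, so that the 4-(methoxycarbonyl)phenyl member lies 2.7 kcal/mol lower.

At ωB97M-V/def2-TZVP the 4-(methoxycarbonyl)phenyl member shows a reaction energy of 18.3 kcal/mol, the dimethoxymethyl member one of 20.6 kcal/mol: a difference of 2.3 kcal/mol, and the 4-(methoxycarbonyl)phenyl member lies lower.

On paper, the dimethoxymethyl member's reaction forwards and the 4-(methoxycarbonyl)phenyl member's backwards add up to an exchange, whose energy is the dimethoxymethyl member's reaction energy less the 4-(methoxycarbonyl)phenyl member's.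

On going from M06-2X/def2-TZVP to ωB97M-V/def2-TZVP the reaction energy of the 4-(methoxycarbonyl)phenyl member shifts by +2.2 kcal/mol, the one of the dimethoxymethyl member by +1.8 kcal/mol: the difference goes from +2.7 kcal/mol to +2.3 kcal/mol, a change of 0.4 kcal/mol.

For 79 counted pairs from 74 reactions of the class, 0.2 kcal/mol is the median size of a difference's change, 1.9 kcal/mol that of a reaction energy's shift; in eight pairs out of ten the change is 0.5 kcal/mol or less; a lower member can be named at M06-2X/def2-TZVP in 51 pairs: at ωB97M-V/def2-TZVP the same member is lower in 48, the other in none, and the call is too close in 3; this pair was itself counted for the class.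

For one more pair from the class, the difference at ωB97M-V/def2-TZVP can be put equal to the one at M06-2X/def2-TZVP, a rule that is off by 0.5 kcal/mol or less eight times out of ten; of the 51 ranked pairs the ranking survives in 48; a difference changes by 0.2 kcal/mol in the median, a reaction energy on its own shifts by 1.9 kcal/mol: at least twice as much; the counts compare one setting with the other and give no verdict on either level.

For this pair the rule is off by 0.4 kcal/mol, a miss within the 0.5 kcal/mol that covers eight pairs in ten; the 4-(methoxycarbonyl)phenyl member stays the lower member, at M06-2X/def2-TZVP and at ωB97M-V/def2-TZVP.

How often such an estimate holds was counted on some computed cases of the class; for further cases it may hold less often.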